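`CC[C:1](=O)[N:7](C)/[CH:9]=[N:3]/CC(C)C`

Which bonds change in this step, and what does its barrier tell me about a next step of the same kind?

The bond to be made is C1-N3 and the bond to be broken is C1-N7, in the reaction `CC[C:1](=O)[N:7](C)/[CH:9]=[N:3]/CC(C)C>>CC[C:1](=O)[N:3](CC(C)C)/[CH:9]=[N:7]/C`. The step drawn here, read from left to right, is a 1,3-shift of an acyl group between the two nitrogens of an amidine.

Let us take the reactant atom by atom. C1 is a carbonyl carbon: it bears an ethyl group and a doubly bonded oxygen, and its third neighbour is N7. N7 carries three single bonds, to C1, to a methyl group and to C9. C9 bears one hydrogen and stands between the two nitrogens, joined to N3 by a double bond. N3 has two neighbours, C9 and an isobutyl group.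

In the product, the new bond joins C1 to N3, which now bears the carbonyl carbon, the isobutyl group and C9. C9-N3 drops to a single bond and N7-C9 rises to a double bond, and N7 keeps two neighbours, the methyl group and C9.

Electronic energies in the gas phase, barriers from the reactant at its lowest located minimum; both levels on geometries from B3LYP-D3(BJ)/def2-SVP. At B3LYP-D3(BJ)/def2-SVP this step's barrier is 39.7 kcal/mol, at ωB97M-V/def2-TZVP 40.9 kcal/mol: a move by +1.2 kcal/mol. In its class 86 steps are computed alike, median move +1.4 kcal/mol; the middle eight tenths reach from +0.6 kcal/mol to +2.0 kcal/mol: this step lies inside that span. To estimate the barrier at ωB97M-V/def2-TZVP of a next step computed alike, take its barrier at B3LYP-D3(BJ)/def2-SVP, add the median of the class and keep 0.8 kcal/mol as allowance; eight of ten or more of the counted steps lay inside. Before anything is added, this step's two barriers stand 1.2 kcal/mol apart; the sum with the median, 41.1 kcal/mol, is 0.2 kcal/mol off, within the allowance. The 86 steps counted do not include this step.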